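The groups around the reacting atoms can be read straight off the drawing: `C[BH-:3](C)[O+:7]=[CH:8]Cc1ccco1>>C[B:3](C)[O:7][CH2:8]Cc1ccco1`. On the left side, B3 carries two methyl groups and the hydrogen H3, and its fourth bond goes to the oxygen O7. O7 is double-bonded to C8, and the aldehyde carbonyl is drawn intact, with boron bonded to its oxygen. C8 has one hydrogen of its own, which carries no label, and a methylene group. That methylene group is joined to a furan ring at the ring carbon next to the ring oxygen. The step drawn here, read from left to right, is a hydride shift from boron to carbon in the Lewis adduct of a borane and a carbonyl compound.

The left-hand molecule is the adduct of dimethylborane with the aldehyde whose methylene group carries the furan ring, drawn with a formal negative charge on B3 and a formal positive charge on O7. The furan ring is five-membered, with four carbons and one oxygen, and its bonds are drawn alike on both sides of the arrow. The two methyl groups on boron and the methylene group also appear unchanged on the right. The drawn changes touch B3, O7, C8 and H3. The B3-H3 bond breaks. The new bond H3-C8 forms. The C8-O7 bond drops to a single bond. The B3-O7 link is drawn single on both sides of the arrow. The right-hand molecule carries no formal charge on any atom: B3 now has three bonds, to its two methyl groups and O7, and C8 bears two hydrogens, the former H3 among them. The two-carbon chain between O7 and the furan ring is saturated.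

Counted from the reactant at its lowest located minimum; in this class one molecule passes through the saddle point; all at B3LYP-D3(BJ)/def2-SVP in the gas phase, the geometries and harmonic frequencies too. Vibrations keep half a quantum each even at absolute zero: the zero-point energy; its change on the way to the saddle point goes into the barrier. This reaction's barrier: 10.8 kcal/mol in electronic energy, 9.9 kcal/mol with zero-point energy; the correction is -0.9 kcal/mol. Four in five of 177 counted reactions of the class show a correction from -1.2 kcal/mol to -0.7 kcal/mol, median -0.9 kcal/mol. Among these reactions a correction of -0.9 kcal/mol brought the electronic barrier to the one with zero-point energy, within a margin of 0.3 kcal/mol, in at least four cases in five. Here: 10.8 kcal/mol less 0.9 kcal/mol leaves 9.9 kcal/mol, against 9.9 kcal/mol computed: 0.0 kcal/mol apart, inside the margin.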